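`N#Cc1cccc([C@H:1]2[CH:4]=[CH:9][CH2:6][C:7](=O)[O:3]2)c1>>N#Cc1cccc(/[CH:1]=[CH:4]\[CH:9]=[CH2:6])c1.O=[C:7]=[O:3]`

`O=[C:7]1[CH2:6][CH:9]=[CH:4][C@H:1](c2ccc(C(F)(F)F)cc2)[O:3]1>>O=[C:7]=[O:3].FC(F)(F)c1ccc(/[CH:1]=[CH:4]\[CH:9]=[CH2:6])cc1`

Read from left to right, both reactions drawn here are of one class: each is a retro-hetero-Diels-Alder loss of carbon dioxide from a 3,6-dihydro-2-pyranone to a diene.

Both reactions start from the same six-membered ring, a cyclic ester of five carbons and one oxygen. Read round the ring from the ring oxygen O3, C7 is the carbonyl carbon, C6 a methylene group, C9 and C4 the two carbons of the ring double bond, and C1 a stereocentre that bears one hydrogen and the aryl group and is bonded back to O3. The same bonds change in both reactions. C6-C7 and C1-O3 break, and the ring opens into two molecules. C4-C1 rises to a double bond, as does C6-C9, while C9-C4 drops to a single bond. O3-C7 also rises to a double bond. The products of each reaction are carbon dioxide, which holds C7, O3 and the carbonyl oxygen, and a diene, whose chain runs C1, C4, C9, C6 and ends in a methylene end at C6. C1 is no stereocentre in the diene, and the aryl ring and C9 are drawn cis on its double bond at C1. The one change between the reactions lies on the aryl ring. The 3-cyanophenyl member has a cyano group meta to the ring carbon bonded to C1; the 4-(trifluoromethyl)phenyl member has a trifluoromethyl group para to that carbon. C1 loses its bond to O3, and the aryl ring is bonded directly to it; the cyano and trifluoromethyl groups sit further off, on ring carbons that take part in no bond change as drawn.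

The barriers are given at B3LYP-D3(BJ)/def2-SVP, in the gas phase, all of them; no lower barrier is named where the two lie within 1.0 kcal/mol; a barrier means, for both members, the height above the reactant at its lowest located minimum; both kinds of energy are computed on one set of geometries, optimised at B3LYP-D3(BJ)/def2-SVP, with the harmonic frequencies from there; a free energy here means 298.15 K and an ideal gas at 1 atm for every molecule.

For the 3-cyanophenyl member the barrier in electronic energy is 38.3 kcal/mol, for the 4-(trifluoromethyl)phenyl member it is 38.0 kcal/mol; with 0.3 kcal/mol between the two, the barriers are too close to call.

In free energy the calculation gives 36.6 kcal/mol for the 3-cyanophenyl member and 38.0 kcal/mol for the 4-(trifluoromethyl)phenyl member; the 3-cyanophenyl member's is the lower by 1.4 kcal/mol.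

The barriers move by -1.7 kcal/mol for the 3-cyanophenyl member and by 0.0 kcal/mol for the 4-(trifluoromethyl)phenyl member between electronic energy and free energy: the gap (the 4-(trifluoromethyl)phenyl member's barrier less the 3-cyanophenyl member's) goes from -0.3 kcal/mol to +1.4 kcal/mol and so moves by 1.7 kcal/mol.

For the 387 pairs counted in this class, which 306 reactions make up, a single barrier moves by a median of 2.1 kcal/mol, the gap of a pair by a median of 0.5 kcal/mol, signs left aside; eight of ten gaps stay within 1.1 kcal/mol; the order that is called in electronic energy, in 267 pairs, stands in free energy in 242, is turned round in 1 and is too close to call in 24; this pair is one of those counted.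

Should a further pair of this class come up, carry the gap over from electronic energy to free energy unchanged and allow 1.1 kcal/mol, which covers eight cases of ten; a single barrier is another matter: its median move, 2.1 kcal/mol, is at least twice the gap's, 0.5 kcal/mol; what is counted is what the change of the kind of energy does to a pair's gap, not the error of the harmonic treatment.

This pair's own move of the gap, 1.7 kcal/mol, lies beyond the 1.1 kcal/mol that covers eight cases of ten; too close to call in electronic energy, the pair's order is called in free energy: the 3-cyanophenyl member has the lower barrier.

How often such an estimate holds was counted on some computed cases of the class; for further cases it may hold less often.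

On the same geometries the more reliable ωB97M-V/def2-TZVP gives electronic barriers of 46.0 kcal/mol for the 3-cyanophenyl member and 45.9 kcal/mol for the 4-(trifluoromethyl)phenyl member.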